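Question: how high is the barrier of the step `CCC(=O)/[CH:9]=[CH:5]/[CH2:3][SiH:8](C)C>>CCC(=O)[C@@H:9]([CH:5]=[CH2:3])[SiH:8](C)C`, and how does that number depend on the point it is counted from, on the level of theory and on the medium?

Answer. C9 carries one hydrogen and the carbonyl group, which also bears an ethyl group. C5, next to it, carries one hydrogen and is joined to C9 by the double bond. C3, at the other end of this three-carbon chain, is a methylene group bonded to Si8, and Si8 carries two methyl groups and one hydrogen. Comparing the two sides of the drawing, Si8-C9 forms and Si8-C3 breaks. C5-C9 drops to a single bond and C3-C5 rises to a double bond. C3 ends as a methylene end, and C9 in the product carries four different groups. The step drawn here, read from left to right, is a 1,3-silyl shift of an allylsilane.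

Three questions are open. From which point is the barrier counted? What does each level of theory give for the same structures? What does a change of medium do to the number?

Barriers are counted from the reactant at its lowest located minimum; unless something else is named they are given in electronic energy, in the gas phase, at ωB97M-V/def2-TZVP//B3LYP-D3(BJ)/def2-SVP. Only one molecule reacts, and the count involves no separated partners. In the calculation, the step has a 42.4 kcal/mol barrier in electronic energy above the reactant at its lowest located minimum at ωB97M-V/def2-TZVP//B3LYP-D3(BJ)/def2-SVP in the gas phase.

The path also has a minimum of its own at its reactant end, and this is a second starting point. Counted from there, the same saddle point has a 42.1 kcal/mol barrier in electronic energy above the minimum at the reactant end of the path at ωB97M-V/def2-TZVP//B3LYP-D3(BJ)/def2-SVP in the gas phase.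

Now the level of theory. Keeping the structures of the saddle point and of the minima on both sides as B3LYP-D3(BJ)/def2-SVP gave them, the barrier in electronic energy above the reactant at its lowest located minimum in the gas phase is 43.0 kcal/mol at B3LYP-D3(BJ)/def2-SVP, 42.5 kcal/mol at M06-2X/6-31G(d), 41.4 kcal/mol at PBE0-D3(BJ)/def2-SVP, 44.0 kcal/mol at ωB97X-D/def2-TZVP and 42.4 kcal/mol at ωB97M-V/def2-TZVP. Each of these levels can then be set against the one that supplied the structures. Taking the shifts in turn, in electronic energy in the gas phase, the change from B3LYP-D3(BJ)/def2-SVP to M06-2X/6-31G(d)//B3LYP-D3(BJ)/def2-SVP moves the barrier, counted from the reactant at its lowest located minimum, by 0.5 kcal/mol, which counts as about the same. Next, in electronic energy in the gas phase, the change from B3LYP-D3(BJ)/def2-SVP to PBE0-D3(BJ)/def2-SVP//B3LYP-D3(BJ)/def2-SVP lowers the barrier, counted from the reactant at its lowest located minimum, by 1.6 kcal/mol. The third comparison is with the remaining functional on the larger basis: in electronic energy in the gas phase, the change from B3LYP-D3(BJ)/def2-SVP to ωB97X-D/def2-TZVP//B3LYP-D3(BJ)/def2-SVP moves the barrier, counted from the reactant at its lowest located minimum, by 1.0 kcal/mol, which counts as about the same.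

The medium comes last, with two continuum models for each of two solvents. The first solvent gives two results: going from the gas phase to a conductor-like polarizable continuum model of acetonitrile at B3LYP-D3(BJ)/def2-SVP, in electronic energy, lowers the barrier, counted from the reactant at its lowest located minimum, by 1.5 kcal/mol. With its second model, going from the gas phase to the SMD (solvation model based on density) continuum model of acetonitrile at B3LYP-D3(BJ)/def2-SVP, in electronic energy, moves the barrier, counted from the reactant at its lowest located minimum, by 0.9 kcal/mol, which counts as about the same. For the other solvent, going from the gas phase to a conductor-like polarizable continuum model of toluene at B3LYP-D3(BJ)/def2-SVP, in electronic energy, moves the barrier, counted from the reactant at its lowest located minimum, by 0.8 kcal/mol, which counts as about the same. Its second model completes the set: going from the gas phase to the SMD (solvation model based on density) continuum model of toluene at B3LYP-D3(BJ)/def2-SVP, in electronic energy, moves the barrier, counted from the reactant at its lowest located minimum, by 0.0 kcal/mol, which counts as about the same.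

Where does the step lead? It ends at `C=C[C@H](C(=O)CC)[SiH](C)C`. The step has a reaction energy of 1.1 kcal/mol in electronic energy between the minima at the two ends of the path at ωB97M-V/def2-TZVP//B3LYP-D3(BJ)/def2-SVP in the gas phase. It shows a reaction energy of 2.2 kcal/mol in electronic energy between the minima at the two ends of the path at B3LYP-D3(BJ)/def2-SVP in the gas phase.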